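`C[c:5]1[cH:3]o[c:4](O)[cH:6]1`

The bonds to be made and rewritten are C4-C3, C4-C6, C5-C6 and C5-C3, in the step `C[c:5]1[cH:3]o[c:4](O)[cH:6]1>>C[C:5]1=[CH:6][C:4]2(O)O[CH:3]21`. This step is classed by the bonds that change in it: a carbon-carbon bond forms, an aromatic carbon-carbon bond becomes a double bond, two aromatic carbon-carbon bonds become single bonds and two aromatic carbon-oxygen bonds become single bonds; the other members are steps that start from one molecule, taken from a public data set and computed anew, that share this pattern. Of a structure only the changing bonds, and which of them have an atom in common, decide on membership; 10 non-hydrogen atoms is the largest member's size. The reactant is a furan with five ring atoms: the ring oxygen stands between C3 and C4, and C5 and C6 complete the ring. As drawn in its Kekulé form, one ring double bond joins C3 to C5 and the other joins C4 to C6. C3 carries a hydrogen, C4 a hydroxyl group, C5 a methyl group and C6 a hydrogen. C3 and C4 are both attached to the ring oxygen and have no bond to each other. In this step C4-C3 forms, a new bond across the ring. C4-C6 drops to a single bond, C5-C3 drops to a single bond, and C5-C6 rises to a double bond. The product is bicyclic, and the new bond belongs to both of its rings: a three-membered ring of the oxygen, C3 and C4, and a four-membered carbon ring of C3, C4, C6 and C5. C4 now bears the hydroxyl group, the oxygen, C3 and C6, while C3 bears its hydrogen, the oxygen, C4 and C5. Measured from the minimum at the reactant end of the path, the two barriers share one level, B3LYP-D3(BJ)/def2-SVP in the gas phase, which also gave geometries and harmonic frequencies; in this class one molecule passes through the saddle point. The zero-point energy is the vibrational energy left at absolute zero; the saddle point's share less the starting point's is added to the electronic barrier. This step's barrier is 92.3 kcal/mol in electronic energy and 89.5 kcal/mol with zero-point energy: a correction of -2.8 kcal/mol. Counted over 57 of the class's steps, the correction has a median of -2.8 kcal/mol; the middle four fifths reach from -3.2 kcal/mol to -2.1 kcal/mol; the step told here lies inside that range. The rule to carry over: electronic barrier less 2.8 kcal/mol gives the barrier with zero-point energy, within 0.7 kcal/mol for at least four in five counted steps. Checked on this step itself: 89.5 kcal/mol from the rule, 89.5 kcal/mol from the calculation, a distance of 0.0 kcal/mol, inside the margin.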